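`C[Si](C)(C)[C:3](/[CH:7]=[N:2]/C)=[N+:8]=[N-:6]`

Reading the reactant as drawn: C3 carries the trimethylsilyl group and the diazo group, with N8 bonded to C3 and N6 at the open end, and its third neighbour is C7. C7 is a CH carbon double-bonded to N2, and N2 carries a methyl group. Drawn out, the step is `C[Si](C)(C)[C:3](/[CH:7]=[N:2]/C)=[N+:8]=[N-:6]>>C[Si](C)(C)[c:3]1[cH:7][n:2](C)[n:6][n:8]1`. As drawn, from left to right, this step is a ring closure of an alpha-diazoimine to a 1,2,3-triazole. The reactant is an open chain of N6, N8, C3, C7 and N2, with N6 and N2 as its two ends. N8 bears the formal plus charge and N6 the formal minus charge. The new bond is N2-N6, which joins those two ends. The product has a five-membered ring of C3, C7, N2, N6 and N8, with no formal charges. N2 now bears C7, N6 and its methyl group. N2-C7 and C3-N8 drop to single bonds, and C7-C3 rises to a double bond. Barriers from the reactant at its lowest located minimum, in electronic energy, in the gas phase, on geometries optimised at B3LYP-D3(BJ)/def2-SVP. 12.9 kcal/mol at B3LYP/def2-SVP, 13.5 kcal/mol at B3LYP-D3(BJ)/def2-SVP: this step's barrier moves by +0.6 kcal/mol between the two. In its class, 80 steps computed alike, the same change comes to -0.6 kcal/mol in the median and to between -1.1 kcal/mol and +0.1 kcal/mol in eight of ten: this step lies over the upper end of that span. The class's median move, -0.6 kcal/mol, is smaller than the allowance, so it is the allowance that counts; the barrier at B3LYP-D3(BJ)/def2-SVP of a next step computed alike is estimated by its barrier at B3LYP/def2-SVP with the class's median added, give or take 0.7 kcal/mol: of the steps counted, eight of ten or more bear that out. This step's own two misses: 0.6 kcal/mol with nothing added, 1.2 kcal/mol with the median added (12.3 kcal/mol against 13.5 kcal/mol); the second is outside the allowance; here the barrier at B3LYP/def2-SVP taken as it is lies nearer than the sum. This step belongs to the 80 steps counted.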